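`CC[C@:5]1(C2CCC2)[CH2:3][C:1](=O)[O:6]1`

Let me read the drawing first. I see a ring of four atoms: C5, C3, C1 and O6. C5 carries an ethyl group and a cyclobutyl group, and it has no hydrogen. C3 is a bare methylene. C1 is the carbonyl carbon, bonded to C3 and to O6. O6 bridges C1 and C5. I note that no bond of the ethyl group or of the cyclobutyl ring is on my list of changes.

I write the step down as drawn: `CC[C@:5]1(C2CCC2)[CH2:3][C:1](=O)[O:6]1>>CC[C:5](C1CCC1)=[CH2:3].O=[C:1]=[O:6]`

As drawn, from left to right, this step is a loss of carbon dioxide from a beta-lactone ([2+2] cycloreversion to an alkene).

What has to change? Two bonds break: C3-C1 and C5-O6. C3-C5 rises to a double bond. O6-C1 rises to a double bond. C1 ends up between its two oxygens, in carbon dioxide. C5 keeps the ethyl group and the cyclobutyl group, and C3 becomes a terminal methylene of the alkene.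

So I have two ring bonds to break, and I must commit to a picture of how they go. What would somebody say with only the drawing in hand?

The forecaster reasoned that stretching C5-O6 would put positive character on C5. It argued that the two alkyl groups on C5 would stabilize that charge. The forecaster expected the oxygen end to spread its negative charge over both oxygens. It thought that C3-C1 would gain no comparable help on stretching. The forecaster concluded that C5-O6 would lengthen first and that C3-C1 would follow. The forecaster pictured a single continuous passage with no hidden intermediate. It expected a transition state central in geometry. The forecaster argued that the substitution at C5 would make a charge-separated transition state cheaper. It expected a barrier below that of an unsubstituted four-membered lactone. The forecaster guessed a figure for that barrier too.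

Now I walk the path from the reactant end. I need a convention for energies. Unless something else is named, an energy here is an electronic energy at B3LYP-D3(BJ)/def2-SVP in the gas phase, and a barrier is counted from the minimum at the reactant end of the path. I also need a measure of how far a bond has come. Bond orders are Wiberg bond orders in the IAO basis.

I stop at a point on the climb. I watch the two bonds that break, and I read their lengths and bond orders side by side. 25% into the stretch of the path in which the bonds change, the electronic energy at B3LYP-D3(BJ)/def2-SVP in the gas phase stands at 20.5 kcal/mol above the minimum at the reactant end of the path; C3-C1 is 1.54 Å long (bond order 0.90), C5-O6 is 1.95 Å long (0.58).

Next I ask where the top lies. The transition state comes at 55% of the stretch of the path in which the bonds change. How high is it? The calculation finds a barrier of 31.9 kcal/mol in electronic energy above the minimum at the reactant end of the path at B3LYP-D3(BJ)/def2-SVP in the gas phase. Beside it stands a barrier of 36.8 kcal/mol in electronic energy above the minimum at the reactant end of the path at ωB97M-V/def2-TZVP//B3LYP-D3(BJ)/def2-SVP in the gas phase. On the height of the top, the blind forecast of 36.0 kcal/mol for the barrier in electronic energy above the minimum at the reactant end of the path at B3LYP-D3(BJ)/def2-SVP in the gas phase came out 4.1 kcal/mol too high.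

Now I want the place of the top among the bond changes. For the position of the saddle point, the blind forecast that the transition state would be central holds: judged by how far the bond changes have come, the transition state is central.

Do the two bonds break one after the other? I take each bond on its own and look for the midpoint of its change. C5-O6 reaches half of its change at 37% of the stretch of the path in which the bonds change. C3-C1 reaches half of its change at 62% of that stretch. I check the top itself. At the transition state, C3-C1 is less advanced than C5-O6. That gives me the sequence. The blind forecast that C5-O6 would change before C3-C1 along the path holds: along the path C5-O6 changes before C3-C1.

I cross the top and look at the same two bonds on the far side. 76% into the stretch of the path in which the bonds change, the electronic energy at B3LYP-D3(BJ)/def2-SVP in the gas phase stands at 23.0 kcal/mol above the minimum at the reactant end of the path; C3-C1 is 1.99 Å long (bond order 0.28), C5-O6 is 2.37 Å long (0.03).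

At 76% of that stretch the path is not yet at its end: the energy there lies 32.5 kcal/mol above the minimum at the product end of the path. The calculation gives a -9.5 kcal/mol reaction energy in electronic energy between the minima at the two ends of the path at B3LYP-D3(BJ)/def2-SVP in the gas phase.

How many stages does the path have? The blind forecast that the path would run in one stage holds: the path has a single stage.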